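`O=[S@@:8]1[CH2:4][CH:6]=[CH:2][CH2:7][O:3]1>>O=[S:8]=[O:3].[CH2:4]=[CH:6][CH:2]=[CH2:7]`

`COc1ccc([C:6]2=[CH:2][CH2:7][O:3][S@@:8](=O)[CH2:4]2)cc1>>COc1ccc([C:6]([CH:2]=[CH2:7])=[CH2:4])cc1.O=[S:8]=[O:3]`

Read from left to right, both reactions drawn here are of one class: each is a retro-hetero-Diels-Alder loss of sulfur dioxide from a sultine to a diene.

The single change between the two structures is the group on C6: a hydrogen atom in the hydrogen member, a 4-methoxyphenyl group in the 4-methoxyphenyl member. Each reactant is a ring of six atoms, which runs S8, C4, C6, C2, C7, O3 and closes back on S8. S8 carries a further oxygen atom outside the ring, joined by a double bond, and is singly bonded to the ring oxygen O3 and to C4. C4 and C7 are methylene carbons, and C6 and C2 share the one double bond of the ring. In the 4-methoxyphenyl member, a benzene ring is attached to C6 through one of its carbons and carries a methoxy group at the para position.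

In both members, C4-S8 and C7-O3 break, and no bond forms between atoms that stand apart in the reactant. C4-C6 and C2-C7 each rise to a double bond, C6-C2 drops to a single bond, and O3-S8 rises to a double bond. The changed group therefore sits on neither end of a breaking bond: C6 stands next to C4, an end of C4-S8, and is separated from C7 by C2. The products are sulfur dioxide, made up of S8, O3 and the oxygen outside the ring, and a diene with the carbon chain C4, C6, C2, C7. For the hydrogen member this diene is butadiene; for the 4-methoxyphenyl member it carries the 4-methoxyphenyl group on C6, an inner carbon of the chain.

The geometries come from B3LYP-D3(BJ)/def2-SVP for both kinds of energy, the harmonic frequencies from the same level; at 1.0 kcal/mol or less a gap counts as too close to call; the zero of both barriers is the reactant at its lowest located minimum; the level B3LYP-D3(BJ)/def2-SVP and the gas phase apply to every barrier here; 298.15 K and 1 atm, ideal gas, are the conditions of the free energies.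

In electronic energy the calculation gives 21.2 kcal/mol for the hydrogen member and 20.0 kcal/mol for the 4-methoxyphenyl member: the two lie 1.2 kcal/mol apart, and the 4-methoxyphenyl member has the lower barrier.

For the hydrogen member the barrier in free energy is 19.2 kcal/mol, for the 4-methoxyphenyl member it is 18.1 kcal/mol: the 4-methoxyphenyl member has the lower barrier, by 1.1 kcal/mol.

Between electronic energy and free energy the two barriers move by -2.0 kcal/mol (the hydrogen member) and -1.9 kcal/mol (the 4-methoxyphenyl member); the gap, the 4-methoxyphenyl member's barrier less the hydrogen member's, goes from -1.2 kcal/mol to -1.1 kcal/mol: a move of 0.1 kcal/mol.

Among 289 counted pairs that 249 reactions of the class form, a gap moves by 0.3 kcal/mol in the median where a barrier moves by 1.9 kcal/mol (sizes alone), and by 0.6 kcal/mol or less in eight pairs of ten; among the 148 pairs with a called gap in electronic energy the order is the same in free energy for 138, the other way round for none and too close to call for 10; the count takes in this pair too.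

For a further pair of this class, the estimate of the gap in free energy is the gap in electronic energy, to within 0.6 kcal/mol in eight cases of ten; against a gap's 0.3 kcal/mol, a barrier's own median move is 1.9 kcal/mol: twice as much or more; these numbers leave aside how near the harmonic treatment comes to the truth.

With 0.1 kcal/mol, the move of this pair's gap lies within the allowance of 0.6 kcal/mol; the 4-methoxyphenyl member has the lower barrier in electronic energy and in free energy alike: the order holds.

How often such an estimate holds was counted on some computed cases of the class; for further cases it may hold less often.

The members are compared by their exo transition states, and the endo ones are left out.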